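In `C[N+:4](=[CH2:2])[N-:8]C(=O)C(F)(F)F`, the methylene carbon C2 is doubly bonded to N4, which carries a methyl group and a formal positive charge. N4 is also bonded to N8, which carries a formal negative charge and a trifluoroacetyl group. In `C[C:9]#[C:5]CO`, the triple bond joins C9, bearing a methyl group, to C5, bearing a hydroxymethyl group. The step as drawn is `C[N+:4](=[CH2:2])[N-:8]C(=O)C(F)(F)F.C[C:9]#[C:5]CO>>C[N:4]1[CH2:2][C:5](CO)=[C:9](C)[N:8]1C(=O)C(F)(F)F`. As drawn, from left to right, this step is a 1,3-dipolar cycloaddition of an azomethine imine to an alkyne. Two bonds form, C2-C5 and N8-C9, while C2-N4 drops to a single bond and C5-C9 drops to a double bond. The product `CC1=C(CO)CN(C)N1C(=O)C(F)(F)F` contains a five-membered ring.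

What is the barrier of this one saddle point, and how far does its value depend on the kind of energy and on the level of theory? Unless something else is named, barriers are counted from the separated molecules and given in electronic energy, in the gas phase, at ωB97M-V/def2-TZVP//B3LYP-D3(BJ)/def2-SVP. On this convention, the calculation gives a 9.9 kcal/mol barrier above the separated molecules, in electronic energy at ωB97M-V/def2-TZVP//B3LYP-D3(BJ)/def2-SVP in the gas phase.

Zero-point energy is the vibrational energy that a molecule retains even in its lowest quantum state. With this term, the step has an 11.3 kcal/mol barrier above the separated molecules, in electronic energy with zero-point energy at ωB97M-V/def2-TZVP//B3LYP-D3(BJ)/def2-SVP in the gas phase; going from electronic energy to electronic energy with zero-point energy at B3LYP-D3(BJ)/def2-SVP in the gas phase raises the barrier, counted from the separated molecules, by 1.4 kcal/mol. Enthalpy is the next kind of energy, with a 10.6 kcal/mol barrier above the separated molecules, in enthalpy at ωB97M-V/def2-TZVP//B3LYP-D3(BJ)/def2-SVP in the gas phase; going from electronic energy to enthalpy at B3LYP-D3(BJ)/def2-SVP in the gas phase moves the barrier, counted from the separated molecules, by 0.7 kcal/mol: the two values count as about the same. Free energy comes next, with a 26.3 kcal/mol barrier above the separated molecules, in free energy (harmonic, 1 atm) at ωB97M-V/def2-TZVP//B3LYP-D3(BJ)/def2-SVP in the gas phase; going from electronic energy to free energy (harmonic, 1 atm) at B3LYP-D3(BJ)/def2-SVP in the gas phase raises the barrier, counted from the separated molecules, by 16.4 kcal/mol. The treatment of the low modes yields a 26.0 kcal/mol barrier above the separated molecules, in free energy (low modes after Grimme, 1 atm) at ωB97M-V/def2-TZVP//B3LYP-D3(BJ)/def2-SVP in the gas phase; going from electronic energy to free energy (low modes after Grimme, 1 atm) at B3LYP-D3(BJ)/def2-SVP in the gas phase raises the barrier, counted from the separated molecules, by 16.1 kcal/mol. The standard state is the last choice in this series, and it leads to a 24.4 kcal/mol barrier above the separated molecules, in free energy (harmonic, 1 M) at ωB97M-V/def2-TZVP//B3LYP-D3(BJ)/def2-SVP in the gas phase. With the low modes treated as before, the step has a 24.1 kcal/mol barrier above the separated molecules, in free energy (low modes after Grimme, 1 M) at ωB97M-V/def2-TZVP//B3LYP-D3(BJ)/def2-SVP in the gas phase. The corresponding shifts complete the series: going from electronic energy to free energy (harmonic, 1 M) at B3LYP-D3(BJ)/def2-SVP in the gas phase raises the barrier, counted from the separated molecules, by 14.5 kcal/mol, and going from electronic energy to free energy (low modes after Grimme, 1 M) at B3LYP-D3(BJ)/def2-SVP in the gas phase raises the barrier, counted from the separated molecules, by 14.2 kcal/mol.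

What happens when the geometries stay the same and the electronic energy alone is taken at other levels? Side by side, the barrier in electronic energy above the separated molecules in the gas phase, always with the saddle point and the minima on both sides as optimised at B3LYP-D3(BJ)/def2-SVP, comes to 3.5 kcal/mol at B3LYP-D3(BJ)/def2-SVP, 11.8 kcal/mol at B3LYP/6-31G(d), 2.4 kcal/mol at B3LYP-D3(BJ)/6-31G(d), 7.2 kcal/mol at PBE0-D3(BJ)/def2-TZVP and 9.9 kcal/mol at ωB97M-V/def2-TZVP. Three of these values can each be read against the level of the geometries. For the first, with B3LYP-D3(BJ)/def2-SVP as the reference, B3LYP/6-31G(d)//B3LYP-D3(BJ)/def2-SVP gives a barrier, counted from the separated molecules, that is 8.3 kcal/mol higher, in electronic energy in the gas phase. For the second, with B3LYP-D3(BJ)/def2-SVP as the reference, B3LYP-D3(BJ)/6-31G(d)//B3LYP-D3(BJ)/def2-SVP gives a barrier, counted from the separated molecules, that is 1.1 kcal/mol lower, in electronic energy in the gas phase. For the third, with B3LYP-D3(BJ)/def2-SVP as the reference, PBE0-D3(BJ)/def2-TZVP//B3LYP-D3(BJ)/def2-SVP gives a barrier, counted from the separated molecules, that is 3.7 kcal/mol higher, in electronic energy in the gas phase.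

The path leads on to the ring product. The step has a reaction energy that comes to -44.2 kcal/mol between the minima at the two ends of the path, in electronic energy at B3LYP-D3(BJ)/def2-SVP in the gas phase. The path shows a reaction energy that comes to -45.2 kcal/mol between the minima at the two ends of the path, in electronic energy at ωB97M-V/def2-TZVP//B3LYP-D3(BJ)/def2-SVP in the gas phase.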